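Read the groups off the drawing: `COC(=O)[C:2]1=[CH:9][C@H:5]2[C@H](C)[C@@H](CO)[C@@H:3]1[O:7][C:1]2=O>>COC(=O)[C:2]1=[CH:3][C@H](CO)[C@@H](C)[CH:5]=[CH:9]1.O=[C:1]=[O:7]`. C2 carries the ester group and stands next to C3, which holds the ring oxygen O7. C5 holds the carbonyl carbon C1, which is bonded to O7, and these two atoms bridge C3 and C5. The hydroxymethyl group sits on the ring carbon next to C3, and the methyl group sits on the ring carbon next to C5. C2 and C9 share the one carbon-carbon double bond of the six-membered ring.

What has to change? C3-O7 breaks and C5-C1 breaks. C2-C3 rises to a double bond, C5-C9 rises to a double bond, and C9-C2 drops to a single bond. O7-C1 rises to a double bond as well.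

The step drawn here, read from left to right, is a retro-Diels-Alder loss of carbon dioxide from the bicyclic adduct of a 2-pyrone and an alkene.

How high must the step climb, and where does it end? The forecaster reasoned that the carbon-oxygen bond was the weaker one and would break ahead of the carbon-carbon bond. The forecaster expected the conjugated ester and the forming diene to support any charge that develops, but was probably mistaken about the ester, an acceptor that would not stabilise the positive charge left on the ring if C3-O7 breaks first. The forecaster thought that carbon dioxide was an extremely stable fragment to release. The remaining ring should be only a cyclohexadiene, so the driving force should be real but limited. The step should run downhill in electronic energy.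

Which energy is meant, though? Any figure needs its terms stated. Unless something else is named, an energy here is an electronic energy at ωB97M-V/def2-TZVP on geometries from B3LYP-D3(BJ)/def2-SVP in the gas phase, and a barrier is counted from the reactant at its lowest located minimum. The saddle point stands at a 39.4 kcal/mol barrier in electronic energy above the reactant at its lowest located minimum at ωB97M-V/def2-TZVP//B3LYP-D3(BJ)/def2-SVP in the gas phase. The blind forecast of 32.0 kcal/mol for the barrier in electronic energy above the reactant at its lowest located minimum at ωB97M-V/def2-TZVP//B3LYP-D3(BJ)/def2-SVP in the gas phase came out 7.4 kcal/mol too low.

Is one figure safe to quote alone? On the geometries optimised at B3LYP-D3(BJ)/def2-SVP, the saddle point's and those of the minima on both sides, the barrier in electronic energy above the reactant at its lowest located minimum in the gas phase comes to 33.4 kcal/mol at B3LYP-D3(BJ)/def2-SVP, 31.6 kcal/mol at B3LYP/6-31G(d), 39.6 kcal/mol at M06-2X/def2-TZVP and 39.4 kcal/mol at ωB97M-V/def2-TZVP. What does a change of level do on identical geometries? Going from B3LYP-D3(BJ)/def2-SVP to B3LYP/6-31G(d)//B3LYP-D3(BJ)/def2-SVP, in electronic energy in the gas phase, lowers the barrier, counted from the reactant at its lowest located minimum, by 1.8 kcal/mol. In the same way, going from B3LYP-D3(BJ)/def2-SVP to M06-2X/def2-TZVP//B3LYP-D3(BJ)/def2-SVP, in electronic energy in the gas phase, raises the barrier, counted from the reactant at its lowest located minimum, by 6.2 kcal/mol.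

And a surrounding medium? Four continuum settings can be tried on this saddle point. To begin with, going from the gas phase to a conductor-like polarizable continuum model of toluene at B3LYP-D3(BJ)/def2-SVP, in electronic energy, moves the barrier, counted from the reactant at its lowest located minimum, by 0.8 kcal/mol, which counts as about the same. Next, going from the gas phase to the SMD (solvation model based on density) continuum model of toluene at B3LYP-D3(BJ)/def2-SVP, in electronic energy, moves the barrier, counted from the reactant at its lowest located minimum, by 0.6 kcal/mol, which counts as about the same. Then, going from the gas phase to a conductor-like polarizable continuum model of acetonitrile at B3LYP-D3(BJ)/def2-SVP, in electronic energy, lowers the barrier, counted from the reactant at its lowest located minimum, by 1.5 kcal/mol. Finally, going from the gas phase to the SMD (solvation model based on density) continuum model of acetonitrile at B3LYP-D3(BJ)/def2-SVP, in electronic energy, lowers the barrier, counted from the reactant at its lowest located minimum, by 1.4 kcal/mol.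

Where does the step lead? The path closes with a reaction energy in electronic energy between the minima at the two ends of the path at ωB97M-V/def2-TZVP//B3LYP-D3(BJ)/def2-SVP in the gas phase that comes to -1.5 kcal/mol. The geometry's own level gives a reaction energy in electronic energy between the minima at the two ends of the path at B3LYP-D3(BJ)/def2-SVP in the gas phase that comes to -4.6 kcal/mol. The separated products show a reaction energy in electronic energy between the separate, relaxed molecules of the two sides at ωB97M-V/def2-TZVP//B3LYP-D3(BJ)/def2-SVP in the gas phase that comes to -0.3 kcal/mol. The blind forecast of -13.0 kcal/mol for the reaction energy in electronic energy between the separate, relaxed molecules of the two sides at ωB97M-V/def2-TZVP//B3LYP-D3(BJ)/def2-SVP in the gas phase came out 12.7 kcal/mol too low.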